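The bonds to be made in `Cl[C:1]#[N+:4][O-:9].COC[C:8](C(F)F)=[O:7]>>COC[C@@:8]1(C(F)F)[O:9][N:4]=[C:1](Cl)[O:7]1` are C1-O7 and O9-C8. Nothing has to break outright: C1-N4, drawn triple, ends up double, and O7-C8 drops to a single bond. As drawn, from left to right, this step is a 1,3-dipolar cycloaddition of a nitrile oxide to a carbonyl group. Partner A is `[O-:9][N+:4]#[C:1]Cl`, which bears C1, N4 and O9, and partner B is `COC[C:8](=[O:7])C(F)F`, which bears O7 and C8. Look at what sits on the reacting atoms. C1 carries a chlorine atom, and C8 carries a difluoromethyl group and a methoxymethyl group. The ring drawn in the product has five atoms: C8, O9, N4, C1 and O7.

The open points need stating before any number. How long are the two new bonds at the saddle point? Has one of them come further than the other? Where between reactant and product does the structure lie? How high is the climb, and where does the step end? Which partner gives electrons, and what does it cost to bend each one?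

A saddle point has to be established, and the optimised structure shows a single imaginary frequency of 382i cm-1. Its new bonds stand at 2.02 Å for C1-O7 and 2.16 Å for O9-C8 at the transition state. For scale, the product has C1-O7 measuring 1.35 Å at the product end of the path and O9-C8 measuring 1.43 Å. How far has each bond come in its bonding? By bond order is meant the Wiberg bond order in the IAO basis, by charge the IAO charge, at B3LYP-D3(BJ)/def2-SVP. The calculation finds C1-O7 with a bond order of 0.26 at the transition state and O9-C8 with a bond order of 0.26. Put as progress, C1-O7 has covered 25% of the way to its product bond order, and O9-C8 has covered 27% of the way to its product bond order. O9-C8 and C1-O7 are about equally far along at the transition state. The two old multiple bonds stand at C1-N4 with a bond order of 2.11 at the transition state and O7-C8 with a bond order of 1.60. As for the place on the path, the transition state is early, and the path has a single stage.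

Now the climb. The level is ωB97M-V/def2-TZVP//B3LYP-D3(BJ)/def2-SVP in the gas phase and the energies are given in free energy (low modes after Grimme, 1 atm), unless something else is named; a barrier is counted from the separated molecules. Reaching the transition state takes a barrier in free energy (low modes after Grimme, 1 atm) above the separated molecules at ωB97M-V/def2-TZVP//B3LYP-D3(BJ)/def2-SVP in the gas phase that comes to 20.7 kcal/mol. The step ends with a reaction energy of -32.6 kcal/mol in free energy (low modes after Grimme, 1 atm) between the separate, relaxed molecules of the two sides at ωB97M-V/def2-TZVP//B3LYP-D3(BJ)/def2-SVP in the gas phase.

Which partner gives electrons? The frontier orbitals come in here: the gap from the HOMO of partner A to the LUMO of partner B at B3LYP-D3(BJ)/def2-SVP, 5.6 eV, is smaller than the gap from the HOMO of partner B to the LUMO of partner A at B3LYP-D3(BJ)/def2-SVP, 6.6 eV. In the structure itself, partner A has given up 0.07 e of charge at the transition state, and partner B has taken up 0.07 e of charge at the transition state. And the cost of bending each partner? The electronic distortion energy of partner A at B3LYP-D3(BJ)/def2-SVP in the gas phase, 19.4 kcal/mol, is larger than that of partner B, 7.1 kcal/mol. Bringing in the interaction between the bent partners, the 19.4 kcal/mol of electronic energy to distort partner A, the 7.1 kcal/mol of electronic energy to distort partner B and the electronic interaction energy of -22.4 kcal/mol between them add up to the barrier of 4.1 kcal/mol in electronic energy above the separated molecules at B3LYP-D3(BJ)/def2-SVP in the gas phase.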